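`C[C@@:4]1(C(F)F)[CH:3]=[CH:6][O:5]1>>C/[C:4](C(F)F)=[CH:3]/[CH:6]=[O:5]`

`COC(=O)c1ccc([C@@:4]2(C)[CH:3]=[CH:6][O:5]2)cc1>>COC(=O)c1ccc(/[C:4](C)=[CH:3]\[CH:6]=[O:5])cc1`

One class holds both reactions shown: taken from left to right as drawn, either one is a four-electron ring opening of a 2H-oxete.

The two structures differ at a single position: the group on C4 is a difluoromethyl group in the difluoromethyl member and a 4-(methoxycarbonyl)phenyl group in the 4-(methoxycarbonyl)phenyl member. On the left-hand side of each reaction stands a four-membered ring of C3, C4, O5 and C6, with a double bond between C3 and C6. On the right-hand side of each reaction stands an open chain that ends at C6 in an aldehyde group, and the ring is gone. The O5-C4 bond breaks. C3-C4 rises to a double bond, O5-C6 rises to a double bond, and C6-C3 drops to a single bond. The changed group sits on C4 on both sides, directly on an atom whose bonds change: on the left-hand side on the ring carbon bonded to O5, on the right-hand side on one end of the C3-C4 double bond. In the difluoromethyl member, the carbon of the group is bonded to C4, and the two fluorine atoms stand on that carbon, next to C4. In the 4-(methoxycarbonyl)phenyl member, a carbon of a benzene ring is bonded to C4, and the ester group stands on the ring carbon opposite, further off from the atoms whose bonds change.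

Gas phase and electronic energy are common to the four reaction energies; at neither level is a structure relaxed again: reactants and products stand as optimised at B3LYP-D3(BJ)/def2-SVP; both reaction energies are defined alike: the difference between the reactant and the product, each at its lowest located minimum, with the left-hand side subtracted; which member has the lower, that is the more negative, reaction energy is said only for differences above 1.0 kcal/mol. At B3LYP-D3(BJ)/def2-SVP the reaction energy of the difluoromethyl member is -24.9 kcal/mol and that of the 4-(methoxycarbonyl)phenyl member -28.2 kcal/mol: a difference of 3.3 kcal/mol, and the 4-(methoxycarbonyl)phenyl member lies lower. At B3LYP-D3(BJ)/def2-TZVP the difluoromethyl member shows a reaction energy of -25.6 kcal/mol, the 4-(methoxycarbonyl)phenyl member one of -30.4 kcal/mol; the two differ by 4.8 kcal/mol, with the 4-(methoxycarbonyl)phenyl member the lower. On paper, the 4-(methoxycarbonyl)phenyl member's reaction forwards and the difluoromethyl member's backwards add up to an exchange, whose energy is the 4-(methoxycarbonyl)phenyl member's reaction energy less the difluoromethyl member's. On going from B3LYP-D3(BJ)/def2-SVP to B3LYP-D3(BJ)/def2-TZVP the reaction energy of the difluoromethyl member shifts by -0.7 kcal/mol, the one of the 4-(methoxycarbonyl)phenyl member by -2.2 kcal/mol; the difference between the two changes by 1.5 kcal/mol, from -3.3 kcal/mol to -4.8 kcal/mol. For this class the count runs over 368 pairs, which draw on 264 reactions: a reaction energy shifts by 0.9 kcal/mol in the median, a difference by 0.6 kcal/mol (sizes only); eight in ten differences change by 1.2 kcal/mol at most; a lower member is named at B3LYP-D3(BJ)/def2-SVP in 303 pairs; at B3LYP-D3(BJ)/def2-TZVP that member stays lower in 286, gives way in none, and the call is too close in 17; that count includes this pair. For a pair of the class that was not counted, carry the difference at B3LYP-D3(BJ)/def2-SVP over unchanged; eight times out of ten the difference at B3LYP-D3(BJ)/def2-TZVP lies within 1.2 kcal/mol of that; in 286 of the 303 ranked pairs the lower member stays the same; for a single reaction energy the median shift is 0.9 kcal/mol, above the difference's 0.6 kcal/mol yet under two times that; the accuracy of either level is not what these counts test. The rule, applied to this pair, misses by 1.5 kcal/mol, outside the 1.2 kcal/mol allowed; at B3LYP-D3(BJ)/def2-SVP as at B3LYP-D3(BJ)/def2-TZVP, the lower reaction energy belongs to the 4-(methoxycarbonyl)phenyl member.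

How often such an estimate holds was counted on some computed cases of the class; for further cases it may hold less often.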